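The forecaster saw the structures, the bonds that change, the level and the medium, and it saw no number of the calculation. The structures were these: `N(C(c1cccc(NC(C[CH:3][S:4]c2ccc3ccccc3c2)=O)c1)=O)C.c1cccc(c1)S(=O)([CH:5]=[CH2:1])=O>>c1c2c(cc(c1)[S:4][C@@H:3](CC(Nc1cc(ccc1)C(=O)NC)=O)[CH2:1][CH:5]S(c1ccccc1)(=O)=O)cccc2`.

What happens here is an attack of a carbon radical on an alkene that carries an acceptor group.

In the drawing, C3 bears S4 and a methylene group, C1 is the terminal carbon of the alkene, and C5 carries the sulfonyl group. The bond C3-C1 forms, C1-C5 drops to a single bond, and the radical centre of the product stands on C5.

What should such a step cost? The forecaster reasoned that the sulfur lone pair should stabilise the radical at C3 and make it nucleophilic. It expected the sulfonyl group to lower the acceptor orbital of the alkene, and it judged the polar match to be good. The forecaster argued that attack at the terminal carbon should be easy. Against this, the forecaster reasoned that sulfur stabilisation should be partly lost on addition. It also expected the sulfonyl group to stabilise the product radical only modestly. The step should therefore be exothermic, but not strongly so.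

The forecaster expected these large partners to bind to each other in the gas phase, with the amide hydrogens at the sulfonyl oxygens and with their aromatic rings stacked. Some of that contact should be given up to bring C3 over C1, and part of it might persist at the transition state. The forecaster concluded that this loss should add to the barrier.

What length should the new bond have at the transition state? The forecaster pictured an early transition state, since the radical should be stabilised and the step moderately exothermic. It reasoned that a secondary, somewhat hindered radical should keep it from being extremely early. The forecaster inferred a length for C3-C1 from that picture.

How high is the barrier in the calculation? Both geometries and energies are those of OrbMol v2 (a neural network potential). The zero is the complex of the two partners, with gas-phase electronic energy. The computation gives a barrier that comes to 10.9 kcal/mol, and the blind forecast of 11.0 kcal/mol for the barrier ended up 0.1 kcal/mol too high. The same step has a -11.8 kcal/mol reaction energy between the minima at either end. Just one starting conformer and arrangement of the partners was followed.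

Now the lengths of the bonds. The alkene bond has C1-C5 of length 1.32 Å at the reactant end, C1-C5 at 1.36 Å in the transition structure and C1-C5 at 1.49 Å at the path's product end. The bond to sulfur has C3-S4 of length 1.72 Å in the path's first minimum, C3-S4 at 1.74 Å at the transition state and C3-S4 at 1.82 Å in the path's last minimum.

Then the new bond itself. The optimised structures have C3-C1 of length 1.53 Å at the path's product end. Beside it stands C3-C1 at 2.18 Å at the transition state, and the forecast of 2.27 Å for C3-C1 was 0.09 Å too long. The potential stands in for ωB97M-V/def2-TZVPD. The drawing leaves out a hydrogen bond from a hydrogen on nitrogen of the substrate to a sulfonyl oxygen of the phenyl vinyl sulfone, present at the start.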